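Two bonds have to be made in `C=C/[CH:5]=[N+:8](/C)[O-:3].C[C:1]#[C:2]C1CCC1>>C=C[C@H:5]1[N:8](C)[O:3][C:2](C2CCC2)=[C:1]1C`: C5-C1 and O3-C2. Nothing drawn has to be cut outright. C5-N8 drops to a single bond. C1-C2 is drawn triple on the left and double on the right. The step drawn here, read from left to right, is a 1,3-dipolar cycloaddition of a nitrone to an alkyne.

The partners can be read atom by atom. In `C=C/[CH:5]=[N+:8](/C)[O-:3]` the carbon C5 holds a hydrogen and the vinyl group and is joined to N8, which carries a methyl group and O3; N8 bears the formal positive charge and O3 the formal negative one. In `C[C:1]#[C:2]C1CCC1` C1 holds a methyl group and C2 a cyclobutyl group. C5 and O3 are the two ends of the chain of C5, N8 and O3, and C1 and C2 are the two carbons of the triple bond; each new bond runs from one end of that chain to one of these carbons. The product, `C=C[C@H:5]1[N:8](C)[O:3][C:2](C2CCC2)=[C:1]1C`, has a five-membered ring through C5, N8, O3, C2 and C1, with the vinyl group on C5, a methyl group on N8, the cyclobutyl group on C2 and the other methyl group on C1. The double bond of that ring lies between C1 and C2, with C2 joined to O3.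

Two conventions apply to all that comes next. What follows is electronic energy at B3LYP-D3(BJ)/def2-SVP in the gas phase, with each barrier counted from the complex of the two partners, wherever nothing else is named. Bond orders are Wiberg bond orders in the IAO basis and charges are IAO charges.

The atoms to watch along the path are C5 and C1 on the one hand, O3 and C2 on the other. The point at 2% of the stretch of the path in which the bonds change has an electronic energy at B3LYP-D3(BJ)/def2-SVP in the gas phase of 9.4 kcal/mol above the complex of the two partners, with 2.70 Å for C5-C1 (bond order 0.05), 2.44 Å for O3-C2 (0.07).

Where does the transition state lie? The transition state is reached at 43% of the stretch of the path in which the bonds change. How far has the making of the two new bonds gone there, measured by bond order? The two forming bonds have made 33% of their change in bond order at the transition state, on average: by that measure (under 40% early, over 60% late) it is early; where it lies on the way, in per cent of the stretch, is another measure. What does it take to reach this saddle point? The calculation gives a barrier of 19.4 kcal/mol at B3LYP-D3(BJ)/def2-SVP in the gas phase, in electronic energy, above the complex of the two partners. Beside that barrier stands a barrier of 21.3 kcal/mol at ωB97M-V/def2-TZVP//B3LYP-D3(BJ)/def2-SVP in the gas phase, in electronic energy, above the complex of the two partners. The path has a single stage.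

Then C5, C1, O3 and C2 are again the atoms to read. The point at 75% of the stretch of the path in which the bonds change has an electronic energy at B3LYP-D3(BJ)/def2-SVP in the gas phase of 1.5 kcal/mol above the complex of the two partners, with 1.78 Å for C5-C1 (bond order 0.78), 1.73 Å for O3-C2 (0.73). The point at 75% of that stretch is not the path's end: its energy stands 33.2 kcal/mol above the minimum at the product end of the path. The step as a whole comes out with a -31.7 kcal/mol reaction energy at B3LYP-D3(BJ)/def2-SVP in the gas phase, in electronic energy, between the minima at the two ends of the path.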